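What does this step cost: `c1(c(-c2n[nH]nn2)cccc1)-c1ccc(Cn2c(=O)cc(OC[CH:9]=[CH2:1])[c:8]c2CCC)cc1>>C(C)Cc1[c:8]2c(OC[C@@H:9]2[CH2:1])cc(n1Cc1ccc(cc1)-c1c(-c2n[nH]nn2)cccc1)=O`? What happens here is an attack of an aryl radical on an allyl group that closes a five-membered ring.

Begin with the drawn structures. On the left, C8 is a ring carbon that bears neither hydrogen nor substituent, and it carries the unpaired electron. One ring neighbour of C8 holds the propyl group, and the other holds the oxygen of the allyloxy group. In that allyl group, C9 is the inner alkene carbon and C1 is the terminal methylene. The new bond is C9-C8. C1-C9 turns into a single bond, and in the product C1 carries the unpaired electron.

Two questions about geometry come before any energy. How close are C9 and C8 at the transition state? And what has happened there to the alkene bond between C1 and C9?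

The optimised geometry shows C9-C8 of length 2.34 Å at the saddle point, against a C9-C8 distance of 1.53 Å at the product end of the path. Turning to the alkene bond, the calculation returns C1-C9 at 1.32 Å in the path's first minimum, a C1-C9 distance of 1.34 Å in the transition structure and a C1-C9 distance of 1.48 Å at the product end of the path.

What remains is the energy of the step, and how the product compares with the reactant.

The source of geometries and energies is OrbMol v2, which is a neural network potential. For the values that come next, numbers mean gas-phase electronic energy, counted from the starting minimum. Closing the ring costs a 1.9 kcal/mol barrier. For the balance of the step, the calculation shows a reaction energy of -33.4 kcal/mol, from start to end of the path. The path was traced from one initial conformer. The potential was trained to match ωB97M-V with def2-TZVPD.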